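Notes on this step, for later. The forecaster could see the structures, the bonds that change, the level, the medium and what was being asked. It could see no number from the calculation: no energy, no length, no bond order. Everything in the first part of these notes therefore comes from the drawing alone.

The reaction as drawn: `C[N-:1][N+:2]#[C:7]C(F)(F)F.COC[C:9](C(=O)OC)=[CH2:3]>>COC[C@@:9]1(C(=O)OC)[N:1](C)[N:2]=[C:7](C(F)(F)F)[CH2:3]1`. As drawn, from left to right, this step is a 1,3-dipolar cycloaddition of a nitrile imine to an alkene. Partner A is `C[N-:1][N+:2]#[C:7]C(F)(F)F`, which bears N1, N2 and C7, and partner B is `[CH2:3]=[C:9](COC)C(=O)OC`, which bears C3 and C9.

Reading the drawing first. N1 carries a methyl group and a formal negative charge. N2 carries a formal positive charge and sits between N1 and C7, and C7 carries the trifluoromethyl group. On the other side, C3 is the methylene end of the double bond, and C9 bears the ester group and the methoxymethyl group. Two bonds form, C7-C3 and N1-C9. They close a ring of five atoms: N1, N2, C7, C3 and C9. C3-C9 drops to a single bond, and C7-N2 drops from a triple to a double bond.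

Now the forecaster's line of thought. The forecaster reasoned that C7 is the more nucleophilic and more reactive end of partner A. It reasoned that C3 is the more accessible and more electrophilic carbon of partner B. It argued that the ester group pulls density from that far end of the double bond. The C7-C3 bond should therefore be the tighter contact at the transition state. N1-C9 should stay long, since that bond joins a methylated nitrogen to a carbon that already bears two groups. The forecaster pictured an early transition state. It thought that the trifluoromethyl group lowers the frontier orbitals of partner A and keeps their interaction with partner B strong. The forecaster inferred its barrier from that interaction and from the early transition state.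

Over to the calculation, beginning with the shape of the path. The path runs in one stage. At the transition state the reacting atoms form a ring of five atoms, and on this path the ester carbonyl group is s-trans to the C3-C9 double bond.

First contact, the carbon-carbon one: the optimised structure has C7-C3 at 2.32 Å at the transition state. The forecast of 2.20 Å for C7-C3 turned out 0.12 Å too short, which counts as a hit. The other contact, between nitrogen and carbon, comes out with N1-C9 at 2.60 Å. The forecast of 2.60 Å for N1-C9 turned out exactly right, which counts as a hit. For scale, the finished ring has C7-C3 at 1.51 Å at the product end of the path and N1-C9 at 1.49 Å.

How far have the bonds come? Bond orders are Wiberg bond orders in the IAO basis and charges are IAO charges, at B3LYP-D3(BJ)/def2-SVP. Among the bonds already present in the partners, the saddle point has C7-N2 with a bond order of 2.04 at the transition state, C3-C9 with a bond order of 1.65 and N1-N2 with a bond order of 1.56. The new bonds stand at C7-C3 with a bond order of 0.23 and N1-C9 with a bond order of 0.12. C7-C3 has covered 23% of the way to its product bond order, and N1-C9 has covered 13% of the way to its product bond order. The structure has a synchronicity of 0.73 at the transition state. The two forming bonds have made 18% of their change in bond order on average at the transition state. The blind forecast that the transition state would be early holds: the transition state is early.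

Charge between the two partners comes next. Partner A has given up 0.08 e of charge at the transition state, and partner B has taken up 0.08 e of charge at the transition state. On the orbitals of the separate molecules, the gap from the HOMO of partner A to the LUMO of partner B at B3LYP-D3(BJ)/def2-SVP, 5.8 eV, and the gap from the HOMO of partner B to the LUMO of partner A at B3LYP-D3(BJ)/def2-SVP, 5.7 eV, are about the same.

That leaves the energy. Energies are given in electronic energy at B3LYP-D3(BJ)/def2-TZVP//B3LYP-D3(BJ)/def2-SVP in the gas phase and a barrier is counted from the separated molecules, unless something else is named. The whole step comes to a -59.2 kcal/mol reaction energy at B3LYP-D3(BJ)/def2-TZVP//B3LYP-D3(BJ)/def2-SVP in the gas phase, in electronic energy, between the separate, relaxed molecules of the two sides. Seen from the encounter of the partners, the climb is a 5.1 kcal/mol barrier at B3LYP-D3(BJ)/def2-TZVP//B3LYP-D3(BJ)/def2-SVP in the gas phase, in electronic energy, above the complex of the two partners. Alongside it stands a 5.0 kcal/mol barrier at B3LYP/6-31G(d)//B3LYP-D3(BJ)/def2-SVP in the gas phase, in electronic energy, above the separated molecules. The figure to write down for this step is a 0.0 kcal/mol barrier at B3LYP-D3(BJ)/def2-TZVP//B3LYP-D3(BJ)/def2-SVP in the gas phase, in electronic energy, above the separated molecules. The blind forecast of 9.0 kcal/mol for the barrier in electronic energy above the separated molecules at B3LYP-D3(BJ)/def2-TZVP//B3LYP-D3(BJ)/def2-SVP in the gas phase turned out 9.0 kcal/mol too high. For steps of this kind the more reliable ωB97M-V/def2-TZVP puts the reaction energy about 12 kcal/mol lower than B3LYP-D3(BJ)/def2-TZVP does, which would make it about -71 kcal/mol for this step.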